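What number should I quote as the barrier of this step?

Begin with the structures as drawn: `C[C:7]([CH3:2])=[C:4](C)/[CH:6]=[N:5]/c1ccccc1Cl>>C[C:7](=[CH2:2])/[C:4](C)=[CH:6]\[NH:5]c1ccccc1Cl`. C2 is a methyl carbon carrying H2, and it sits on C7, which bears a second methyl group. C7 is double-bonded to C4, and C4 carries another methyl group and C6. C6 is the imine carbon, double-bonded to N5, and N5 bears a chlorophenyl ring. Comparing the two sides, H2-N5 forms and H2-C2 breaks. In the drawing, C2-C7 rises to a double bond and C7-C4 drops to a single bond. Further along the chain, C4-C6 rises to a double bond and C6-N5 drops to a single bond.

The step drawn here, read from left to right, is a [1,5] sigmatropic shift of hydrogen from a methyl group, cis to the imine carbon and facing the lone pair of nitrogen, to the nitrogen of a 1-azadiene, giving a dienamine.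

Before the numbers, look at what a forecaster expected from these structures alone. The forecaster reasoned that the hydrogen had to move through a cyclic arrangement with bonds partly broken and partly formed. It expected the nitrogen end to ease that passage only slightly. The forecaster reasoned that a tetrasubstituted alkene and a carbon-nitrogen double bond would give way to a terminal alkene and a carbon-nitrogen single bond. It expected the step to be uphill for that reason.

Now to your question. One saddle point can carry several numbers, each correct for its own setting, so we start from a stated one. From here on, the level is ωB97M-V/def2-TZVP//B3LYP-D3(BJ)/def2-SVP in the gas phase, the energies are given in electronic energy and a barrier is counted from the reactant at its lowest located minimum, unless something else is named. For this saddle point the calculation arrives at a barrier of 28.1 kcal/mol above the reactant at its lowest located minimum, in electronic energy at ωB97M-V/def2-TZVP//B3LYP-D3(BJ)/def2-SVP in the gas phase. The blind forecast of 36.0 kcal/mol for the barrier in electronic energy above the reactant at its lowest located minimum at ωB97M-V/def2-TZVP//B3LYP-D3(BJ)/def2-SVP in the gas phase came out 7.9 kcal/mol too high.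

Next, keep the structures as they are and vary the level alone.

The barrier in electronic energy above the reactant at its lowest located minimum in the gas phase, always with the saddle point and the minima on both sides as optimised at B3LYP-D3(BJ)/def2-SVP, comes to 23.8 kcal/mol at B3LYP-D3(BJ)/def2-SVP, 27.4 kcal/mol at M06-2X/6-311+G(d,p), 27.3 kcal/mol at M06-2X/def2-TZVP, 27.4 kcal/mol at ωB97X-D/6-311+G(d,p) and 28.1 kcal/mol at ωB97M-V/def2-TZVP.

Each of these can also be stated as a shift. Taking them in turn, going from B3LYP-D3(BJ)/def2-SVP to M06-2X/6-311+G(d,p)//B3LYP-D3(BJ)/def2-SVP, in electronic energy in the gas phase, raises the barrier, counted from the reactant at its lowest located minimum, by 3.6 kcal/mol. Next, going from B3LYP-D3(BJ)/def2-SVP to M06-2X/def2-TZVP//B3LYP-D3(BJ)/def2-SVP, in electronic energy in the gas phase, raises the barrier, counted from the reactant at its lowest located minimum, by 3.5 kcal/mol. Likewise, going from B3LYP-D3(BJ)/def2-SVP to ωB97X-D/6-311+G(d,p)//B3LYP-D3(BJ)/def2-SVP, in electronic energy in the gas phase, raises the barrier, counted from the reactant at its lowest located minimum, by 3.6 kcal/mol.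

The medium is the last thing to vary. At B3LYP-D3(BJ)/def2-SVP, in electronic energy, a conductor-like polarizable continuum model of acetonitrile in place of the gas phase moves the barrier, counted from the reactant at its lowest located minimum, by 0.3 kcal/mol: the two values count as about the same. Likewise, at B3LYP-D3(BJ)/def2-SVP, in electronic energy, the SMD (solvation model based on density) continuum model of acetonitrile in place of the gas phase moves the barrier, counted from the reactant at its lowest located minimum, by 0.3 kcal/mol: the two values count as about the same. Turning to the other solvent, at B3LYP-D3(BJ)/def2-SVP, in electronic energy, a conductor-like polarizable continuum model of toluene in place of the gas phase moves the barrier, counted from the reactant at its lowest located minimum, by 0.2 kcal/mol: the two values count as about the same. Finally, at B3LYP-D3(BJ)/def2-SVP, in electronic energy, the SMD (solvation model based on density) continuum model of toluene in place of the gas phase moves the barrier, counted from the reactant at its lowest located minimum, by 0.2 kcal/mol: the two values count as about the same.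

That leaves the question of where the step leads.

The step closes with a reaction energy of -0.8 kcal/mol between the minima at the two ends of the path, in electronic energy at ωB97M-V/def2-TZVP//B3LYP-D3(BJ)/def2-SVP in the gas phase. It also has a reaction energy of -0.8 kcal/mol between the reactant and the product, each at its lowest located minimum, in electronic energy at ωB97M-V/def2-TZVP//B3LYP-D3(BJ)/def2-SVP in the gas phase. The geometry's own level gives a reaction energy of -1.7 kcal/mol between the minima at the two ends of the path, in electronic energy at B3LYP-D3(BJ)/def2-SVP in the gas phase. The blind forecast of 6.0 kcal/mol for the reaction energy in electronic energy between the reactant and the product, each at its lowest located minimum at ωB97M-V/def2-TZVP//B3LYP-D3(BJ)/def2-SVP in the gas phase came out 6.8 kcal/mol too high.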